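Five atoms make up the ring in which the bonds change in `C[C:5]#[N+:2][O-:9].COC[C:3]#[CH:8]>>COC[c:3]1[o:9][n:2][c:5](C)[cH:8]1`: C5, N2 and O9 of one molecule, C3 and C8 of the other. The three-atom unit belongs to acetonitrile oxide, with a methyl group on C5, a triple bond from C5 to N2, a formal positive charge on N2 and a formal negative charge on the end oxygen, O9. The two-atom unit is the triple bond of methyl propargyl ether: C8 carries a hydrogen, and C3 carries the methoxymethyl group, whose methylene stands next to the triple bond. The two molecules join at both ends of these units. C5-C8 forms, linking the methyl-bearing carbon to the hydrogen-bearing carbon, and O9-C3 forms, linking the oxygen to the carbon with the side chain. What is new in the product is its isoxazole ring of five atoms, which carries no formal charges; there O9 has two ring neighbours and C8 keeps its hydrogen.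

Of this reaction's class 42 reactions are computed by us and summarised on a card (the numbers of one class's reactions, counted together); each is, as drawn, a 1,3-dipolar cycloaddition of a nitrile oxide to an alkyne; without exception they pair a nitrile oxide with a terminal alkyne; where a reaction has more than one path, the card counts the one that bonds the substituted carbon of the alkyne to the oxygen end of the dipole. At ωB97M-V/def2-TZVP//B3LYP-D3(BJ)/def2-SVP in the gas phase, all energies are electronic; a barrier counts from the separated molecules. 11.2 kcal/mol is the card's median barrier, and 8.6 kcal/mol to 14.7 kcal/mol holds eight of ten of its barriers. Estimating each member by the median of all the others gives a mean absolute error of 2.3 kcal/mol, and 50% of the members come out within two kcal/mol. The card's estimate for this reaction, made without it, comes to 11.1 kcal/mol. Computed for this reaction itself, the barrier is 13.3 kcal/mol. The range of eight in ten of the card's barriers has this one inside it. The estimate is 2.2 kcal/mol too low; this miss is about as large as the card's mean error, 2.3 kcal/mol. At the saddle point, for C5-C8 the card's middle eight tenths run from 2.10 Å to 2.21 Å, the card's estimate is 2.16 Å, the calculated length 2.20 Å; for O9-C3 the card's middle eight tenths run from 2.39 Å to 3.02 Å, the card's estimate is 2.68 Å, the calculated length 2.39 Å.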